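A: Two bonds are at stake in `CS(=O)(=O)[N:3]=[S@@:9](C)[CH2:7][CH:1]=[CH2:6]>>CS(=O)(=O)[N:3]([CH2:6][CH:1]=[CH2:7])[S:9]C`: C6-N3 forms and C7-S9 breaks. The allyl chain is attached to S9 through C7, and its terminal carbon C6 becomes bonded to N3, which carries the methanesulfonyl group. In the same step C1-C7 rises to a double bond, and C6-C1 and N3-S9 drop to single bonds. As drawn, from left to right, this step is a [2,3] rearrangement of an allyl sulfilimine to an N-allyl sulfenamide.

B: Where was the saddle point found?

A: At B3LYP-D3(BJ)/def2-SVP in the gas phase, and the minima on both sides were optimised at that level too. Every other level here is a single point on those geometries.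

B: Then two questions are open. How high is the barrier at the geometry's own level, and what do the other levels give for this same saddle point?

A: Start with the geometry's own level. What follows is electronic energy at B3LYP-D3(BJ)/def2-SVP in the gas phase wherever nothing else is named, with each barrier counted from the reactant at its lowest located minimum. For this sulfur-to-nitrogen step the calculation gives a barrier in electronic energy above the reactant at its lowest located minimum at B3LYP-D3(BJ)/def2-SVP in the gas phase that comes to 15.9 kcal/mol.

B: And with the dispersion term left out?

A: The saddle point then carries a barrier in electronic energy above the reactant at its lowest located minimum at B3LYP/def2-SVP//B3LYP-D3(BJ)/def2-SVP in the gas phase that comes to 17.2 kcal/mol.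

B: What about the remaining two levels, one basis set after the other?

A: The first of these single points comes out with a barrier in electronic energy above the reactant at its lowest located minimum at ωB97X-D/6-311+G(d,p)//B3LYP-D3(BJ)/def2-SVP in the gas phase that comes to 22.9 kcal/mol. The second comes out with a barrier in electronic energy above the reactant at its lowest located minimum at ωB97X-D/def2-TZVP//B3LYP-D3(BJ)/def2-SVP in the gas phase that comes to 26.3 kcal/mol.

B: Now the reaction energies, in the same order.

A: From reactant to product the calculation puts a reaction energy in electronic energy between the separate, relaxed molecules of the two sides at B3LYP-D3(BJ)/def2-SVP in the gas phase that comes to -23.5 kcal/mol. Next comes a reaction energy in electronic energy between the separate, relaxed molecules of the two sides at B3LYP/def2-SVP//B3LYP-D3(BJ)/def2-SVP in the gas phase that comes to -24.3 kcal/mol. Then come a reaction energy in electronic energy between the separate, relaxed molecules of the two sides at ωB97X-D/6-311+G(d,p)//B3LYP-D3(BJ)/def2-SVP in the gas phase that comes to -22.9 kcal/mol and a reaction energy in electronic energy between the separate, relaxed molecules of the two sides at ωB97X-D/def2-TZVP//B3LYP-D3(BJ)/def2-SVP in the gas phase that comes to -16.6 kcal/mol.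

B: Back to the barrier. What does the dispersion term do to it?

A: At B3LYP-D3(BJ)/def2-SVP, in electronic energy, the D3(BJ) dispersion term lowers the barrier, counted from the reactant at its lowest located minimum, by 1.3 kcal/mol.

B: And how large is each shift against the geometry's own level?

A: For the first basis set, going from B3LYP-D3(BJ)/def2-SVP to ωB97X-D/6-311+G(d,p)//B3LYP-D3(BJ)/def2-SVP, in electronic energy in the gas phase, raises the barrier, counted from the reactant at its lowest located minimum, by 7.0 kcal/mol. For the second, going from B3LYP-D3(BJ)/def2-SVP to ωB97X-D/def2-TZVP//B3LYP-D3(BJ)/def2-SVP, in electronic energy in the gas phase, raises the barrier, counted from the reactant at its lowest located minimum, by 10.4 kcal/mol.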